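Two new bonds have to be made, and I start from the drawn partners, `C[N:4]=[N+:3]=[N-:5]` and `COC(=O)OC[C:6]#[CH:2]`. I fix the atoms now. N4 carries the methyl group, N3 stands in the middle of the nitrogen chain, and N5 is the terminal nitrogen. C2 and C6 are the two ends of the triple bond. C2 carries a hydrogen, and C6 carries the side chain. N4 and N5 each need a carbon partner. I see no bond that has to break outright. C2 stays joined to C6, and the three nitrogens stay in their chain.

There are two ways to pair the ends, and that is the fork. One pairing is the substituted carbon at terminal nitrogen path, drawn as `C[N:4]=[N+:3]=[N-:5].COC(=O)OC[C:6]#[CH:2]>>COC(=O)OC[c:6]1[n:5][n:3][n:4](C)[cH:2]1`. There N4-C2 forms, N5-C6 forms, and the product is `COC(=O)OCc1cn(C)nn1`. The other pairing is the substituted carbon at substituted nitrogen path, drawn as `C[N:4]=[N+:3]=[N-:5].COC(=O)OC[C:6]#[CH:2]>>COC(=O)OC[c:6]1[n:4](C)[n:3][n:5][cH:2]1`. There N4-C6 forms, N5-C2 forms, and the product is `COC(=O)OCc1cnnn1C`. Each product holds a five-membered ring. The two rings differ in one thing: which carbon is bonded to the methyl-bearing nitrogen.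

Three questions are open. How far has each new bond come at each transition state? How high is each barrier? Can the two paths be told apart by those barriers?

I take the substituted carbon at terminal nitrogen path now. I need a yardstick for progress, and here it is: the bond orders are of Wiberg's kind, in the IAO basis, at B3LYP-D3(BJ)/def2-SVP. At the transition state the reacting atoms form a ring of five atoms. The optimised structure has 2.15 Å for N4-C2 and 2.23 Å for N5-C6 at the transition state of the substituted carbon at terminal nitrogen path. In that structure, N4-C2 has covered 23% of the way to its product bond order, and N5-C6 has covered 20% of the way to its product bond order.

I move to the other pairing and ask the same thing. Its saddle point has 2.21 Å for N4-C6 and 2.12 Å for N5-C2 at the transition state of the substituted carbon at substituted nitrogen path. In that structure, N4-C6 has covered 21% of the way to its product bond order, and N5-C2 has covered 23% of the way to its product bond order.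

Now the heights. Unless the sentence names something else, read every energy as electronic energy at ωB97M-V/def2-TZVP on geometries from B3LYP-D3(BJ)/def2-SVP in the gas phase and every barrier as measured from the separated molecules. The calculation has it that the barrier in electronic energy above the separated molecules at ωB97M-V/def2-TZVP//B3LYP-D3(BJ)/def2-SVP in the gas phase on the substituted carbon at substituted nitrogen path, 18.1 kcal/mol, and that on the substituted carbon at terminal nitrogen path, 17.4 kcal/mol, are about the same. How wide is the gap between them? The barrier in electronic energy above the separated molecules at ωB97M-V/def2-TZVP//B3LYP-D3(BJ)/def2-SVP in the gas phase of the substituted carbon at terminal nitrogen path and that of the substituted carbon at substituted nitrogen path lie 0.7 kcal/mol apart, which counts as about the same. Can I name one path over the other? The substituted carbon at terminal nitrogen path and the substituted carbon at substituted nitrogen path lie too close to name a winner.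

I go back to the two saddle points and take them one at a time. Do the two forming bonds differ in length on the terminal nitrogen pairing? In the computed structure, N5-C6 at the transition state of the substituted carbon at terminal nitrogen path, 2.23 Å, is longer than N4-C2, 2.15 Å. Are they also apart in progress? On that question, N4-C2 and N5-C6 are about equally far along at the transition state of the substituted carbon at terminal nitrogen path.

I put the same two questions to the other pairing. For the lengths, N5-C2 at the transition state of the substituted carbon at substituted nitrogen path, 2.12 Å, is shorter than N4-C6, 2.21 Å. For the progress, N5-C2 and N4-C6 are about equally far along at the transition state of the substituted carbon at substituted nitrogen path.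

Where do these saddle points stand between the partners and the ring? The transition state is early in both paths.

Next I look at the finished rings. For these, the reaction energy in electronic energy between the separate, relaxed molecules of the two sides at ωB97M-V/def2-TZVP//B3LYP-D3(BJ)/def2-SVP in the gas phase on the substituted carbon at substituted nitrogen path, -78.3 kcal/mol, is higher than that on the substituted carbon at terminal nitrogen path, -79.5 kcal/mol.

One comparison remains for the barriers, and I make it now: the barrier in electronic energy above the separated molecules at B3LYP-D3(BJ)/def2-SVP in the gas phase on the substituted carbon at substituted nitrogen path, 12.5 kcal/mol, and that on the substituted carbon at terminal nitrogen path, 12.0 kcal/mol, are about the same.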